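`Fc1ccccc1[C:8]#[N+:7][S-:4].FC(F)[C:3]#[CH:9]`

The reacting carbon C8 of `Fc1ccccc1[C:8]#[N+:7][S-:4]` carries a phenyl ring, and that ring has a fluorine atom on the ring carbon next to the point of attachment. C8 is joined by a triple bond to N7, which carries a formal positive charge, and N7 is joined to S4, which carries a formal negative charge. The molecule is an open chain of three heavy atoms, carbon, nitrogen and sulfur, with the aryl group at its carbon end and no substituent at its sulfur end. The partner, `FC(F)[C:3]#[CH:9]`, is a terminal alkyne with three carbons: C9 carries one hydrogen, and C3 carries a difluoromethyl group, whose two fluorine atoms stand on the carbon attached to C3.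

The whole change is `Fc1ccccc1[C:8]#[N+:7][S-:4].FC(F)[C:3]#[CH:9]>>Fc1ccccc1-[c:8]1[n:7][s:4][cH:9][c:3]1C(F)F`. The two ends of the three-atom chain add across the triple bond of the partner: C8-C3 forms between the aryl-bearing carbon and the substituted alkyne carbon, and S4-C9 forms between the sulfur and the terminal alkyne carbon. C8-N7 and C3-C9, triple bonds as drawn in the reactants, become bonds of the new ring. Nothing leaves, and every atom of both reactants stays in the product.

The product, `Fc1ccccc1-[c:8]1[n:7][s:4][cH:9][c:3]1C(F)F`, is an isothiazole, a five-membered ring with nitrogen and sulfur side by side. Around the ring the atoms run C8, N7, S4, C9, C3. The fluorinated phenyl ring stays on C8, next to N7. The difluoromethyl group stays on C3, between C8 and C9. The hydrogen stays on C9, next to S4.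

A card of this reaction's class is counted over 59 reactions that we have computed ourselves, each with a path that joins its two ends; each is, as drawn, a 1,3-dipolar cycloaddition of a nitrile sulfide to an alkyne; all of them are computed here along the path that bonds the substituted carbon of the alkyne to the carbon end of the dipole, and vary in the group on the nitrile sulfide's carbon and in the group on the triple bond. Energies are electronic energies at ωB97M-V/def2-TZVP//B3LYP-D3(BJ)/def2-SVP in the gas phase; a barrier counts from the separated molecules. The card's median barrier is 6.8 kcal/mol, and eight of ten of its barriers lie between 5.0 kcal/mol and 13.3 kcal/mol. The card's test on itself: each member is left out in turn and given the median of the others; the mean absolute error is 3.2 kcal/mol, and 37% of the estimates lie within two kcal/mol. The card's estimate for this reaction, made without it, comes to 6.8 kcal/mol. Calculated, the barrier is 8.2 kcal/mol. Among the card's barriers this one lies inside the span that holds eight of ten. The estimate came out 1.4 kcal/mol too low, a miss smaller than the card's mean error of 3.2 kcal/mol. At the saddle point, for C8-C3 eight of ten of the card's reactions have 2.31 Å to 2.45 Å, the card estimates 2.40 Å, and the calculation gives 2.41 Å; for S4-C9 eight of ten of the card's reactions have 2.55 Å to 2.75 Å, the card estimates 2.65 Å, and the calculation gives 2.62 Å. By how far its bonds have changed, this is an early transition state.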